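What does the step `CC[N+:3](=[CH2:6])[O-:1].Clc1cccc([C:5]#[N:8])c1>>CC[N:3]1[CH2:6][N:8]=[C:5](c2cccc(Cl)c2)[O:1]1` build from its two molecules, and where does it stand within its class?

An ethyl group sits on N3 of `CC[N+:3](=[CH2:6])[O-:1]`; N3 carries the formal positive charge, is double-bonded to the methylene carbon C6 and singly bonded to O1, the atom with the formal negative charge. In `Clc1cccc([C:5]#[N:8])c1` the cyano carbon C5 sits directly on a benzene ring that bears a chlorine atom meta to C5, and C5 is triple-bonded to the terminal nitrogen N8.

The step drawn here, read from left to right, is a 1,3-dipolar cycloaddition of a nitrone to a nitrile.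

The product side is one neutral molecule, `CC[N:3]1[CH2:6][N:8]=[C:5](c2cccc(Cl)c2)[O:1]1`, with a ring of five atoms: O1, N3, C6, N8 and C5. Two bonds form. C6-N8 joins the methylene carbon of the nitrone to the nitrile nitrogen, and O1-C5 joins the nitrone oxygen to the nitrile carbon. C6-N3 drops to a single bond. N8-C5 drops to a double bond. N3 now bears three single bonds, to the ethyl group, C6 and O1. The chlorine-bearing benzene ring is the substituent of the new ring at C5, and the ethyl group is its substituent at N3.

Both levels are run on one set of geometries, from B3LYP-D3(BJ)/def2-SVP; electronic energies in the gas phase are used throughout; a reaction energy is the difference between the separate, relaxed molecules of the two sides.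

For this step the calculation gives a reaction energy of -29.1 kcal/mol at B3LYP-D3(BJ)/def2-SVP and of -21.1 kcal/mol at B3LYP-D3(BJ)/def2-TZVP; the shift is +8.0 kcal/mol.

In this class, with 67 steps counted, the median shift is +7.3 kcal/mol and eight of ten fall between +6.0 kcal/mol and +8.2 kcal/mol; among those counted, this step lies inside that span.

As to a further step of the class, the estimate of the reaction energy at B3LYP-D3(BJ)/def2-TZVP is the value at B3LYP-D3(BJ)/def2-SVP plus 7.3 kcal/mol, allowing 1.3 kcal/mol (how far the span above reaches from its median); such a margin covers the move from one level to the other and says nothing of the error left at the second.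

Applied to this step, the rule turns -29.1 kcal/mol into -21.8 kcal/mol (plus 7.3 kcal/mol), where B3LYP-D3(BJ)/def2-TZVP gives -21.1 kcal/mol, 0.7 kcal/mol away, inside the margin.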